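Which bonds have to change when the two ketenes of `CC[CH:8]=[C:2]=O.ClC=[C:6]=[O:5]>>CC[C@H:8]1[C:2](=O)[O:5]/[C:6]1=C/Cl` combine, and what barrier comes with that change?

As drawn, from left to right, this step is a [2+2] cycloaddition of two ketenes to a 4-alkylidene beta-lactone (the diketene type).

Two bonds have to be made: C8-C6 and C2-O5. Of the bonds drawn in the two reactants, none breaks. C8-C2 drops to a single bond, and C6-O5 drops to a single bond.

Start with `CC[CH:8]=[C:2]=O`, a ketene bearing an ethyl group. C8 is its terminal carbon, carrying that ethyl group and one hydrogen. C2 is its central carbon, double-bonded to C8 on one side and to an unlabelled oxygen on the other.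

Then comes `[O:5]=[C:6]=CCl`, a ketene bearing a chlorine. C6 is its central carbon and O5 its oxygen. The terminal carbon beyond C6 carries the chlorine and one hydrogen, and its double bond to C6 is drawn in both the reactant and the product.

Now look at how the atoms pair up. C8, a terminal carbon, joins C6, a central carbon. C2, a central carbon, joins O5, an oxygen. The ethyl-bearing ketene therefore reacts through its carbon-carbon double bond, and the chlorine-bearing ketene through its carbon-oxygen double bond.

The product, `CC[C@H:8]1[C:2](=O)[O:5]/[C:6]1=C/Cl`, has a new four-membered ring of C8, C2, O5 and C6. In that ring C2 bears the unlabelled oxygen as a carbonyl group, C6 bears an exocyclic double bond to the chlorine-bearing carbon, and C8 is a stereocentre bearing the ethyl group and its hydrogen.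

Gas phase, electronic energies, barriers from the separated molecules; the geometries come from B3LYP-D3(BJ)/def2-SVP.

-6.2 kcal/mol: by so much this step's barrier moves from B3LYP/def2-SVP, 18.1 kcal/mol, to B3LYP-D3(BJ)/def2-SVP, 11.9 kcal/mol.

The 266 steps of its class computed alike show -6.1 kcal/mol in the median for that change, eight of ten between -7.6 kcal/mol and -4.8 kcal/mol: this step lies inside that span.

For a next step of this class computed alike: add the class's median to the barrier at B3LYP/def2-SVP and allow for 1.5 kcal/mol: so near the sum came to the barrier at B3LYP-D3(BJ)/def2-SVP in eight of ten or more of these steps.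

For this step too the sum came within the allowance: 12.0 kcal/mol, 0.1 kcal/mol from its barrier at B3LYP-D3(BJ)/def2-SVP.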